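`CC(C)(c1cccc(Cl)c1)[C:5]#[CH:8].Cl[B:2](Cl)[Cl:9]`

One hydrogen sits on C8 of the alkyne, a carbon bearing two methyl groups and a chlorophenyl ring sits on C5, and three chlorine atoms sit on B2 in the reaction as drawn: `CC(C)(c1cccc(Cl)c1)[C:5]#[CH:8].Cl[B:2](Cl)[Cl:9]>>CC(C)(c1cccc(Cl)c1)/[C:5](=[CH:8]/[B:2](Cl)Cl)[Cl:9]`. The step drawn here, read from left to right, is a haloboration of an alkyne, boron and the halogen adding to one side over four centres.

Where does the chlorine of the benzene ring stand? It stands meta to the ring carbon that joins the ring to the carbon with the two methyl groups, and it has no label among the reacting atoms.

Which molecule supplies which reacting atoms? The alkyne supplies C5 and C8: C8 is the end of the chain, and C5 is the inner carbon of the triple bond. Boron trichloride supplies B2 and Cl9, one of its three chlorine atoms.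

Which bonds change between these atoms? C8-B2 forms, joining the chain end to boron. C5-Cl9 forms at the inner carbon. B2-Cl9 breaks, so Cl9 passes from boron to C5.

What does the drawn product carry at these atoms? C8 bears one hydrogen and a dichloroboryl group, and C5 bears Cl9 and the carbon with the two methyl groups. The link C8-C5, a triple bond in the alkyne, is drawn as a double bond in the product. Across it, B2 stands cis to Cl9, and the hydrogen on C8 stands cis to the carbon with the two methyl groups.

Barriers are told in electronic energy, at B3LYP-D3(BJ)/def2-SVP; nothing was optimised in a solvent model: the gas-phase geometries are kept, and the energy in such a model is computed on them as they are; the zero of every barrier is the separated molecules. This step's barrier is 5.8 kcal/mol in the gas phase and 2.7 kcal/mol in a conductor-like polarizable continuum model of toluene; the shift with the change of medium is -3.1 kcal/mol. Among the steps counted for the class, 87 in all, the median shift of the barrier is -1.9 kcal/mol; eight of ten lie between -3.0 kcal/mol and -0.9 kcal/mol; this step belongs to those counted and lies below that span. As for a further step of this class, take 1.9 kcal/mol off its barrier in the gas phase to estimate the one in the conductor-like model of toluene, the margin being 1.1 kcal/mol, the farthest that the span runs from its median; the margin is as wide as the shift scatters in the class and says nothing of a model's accuracy; the margin of this class is larger than half of its median shift (1.1 kcal/mol against 1.9 kcal/mol): in eight of ten counted steps the barrier shifts the same way, by -3.0 kcal/mol at one end and -0.9 kcal/mol at the other, so the class gives the direction and not the size. Taking this step as the case, 5.8 kcal/mol less 1.9 kcal/mol is 3.9 kcal/mol; the calculation in the conductor-like model of toluene gives 2.7 kcal/mol; the two lie 1.2 kcal/mol apart, outside the margin; the barrier in the gas phase, left as it is, lies 3.1 kcal/mol from the value computed in the conductor-like model of toluene.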